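`C[CH:1]([CH:3]=O)[CH:9](N)[CH:5](C)C`

A: Start with what sits on the reacting atoms. C1 carries a methyl group and is joined to the formyl carbon C3, which holds its oxygen by a double bond. C9, bonded to C1, carries the amino group. C5 is bonded to C9 and carries two methyl groups. The chain is open, and no atom has a formal charge.

B: Write the change down before we talk about it.

A: Here it is: `C[CH:1]([CH:3]=O)[CH:9](N)[CH:5](C)C>>C/[CH:1]=[CH:9]\N.C[CH:5](C)[CH:3]=O`.

B: Which bonds are involved?

A: C5-C3 is the new bond. C9-C5 breaks, and C1-C3 breaks as well. C9-C1 rises to a double bond. One chain thus gives two molecules: `C/[CH:1]=[CH:9]\N`, which keeps the amino group on C9, and `C[CH:5](C)[CH:3]=O`, which has the formyl carbon on C5. The reacting atoms C3, C1, C9 and C5 form a ring of four atoms at the transition state.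

B: With only the drawing in hand, how would the bonds be taken to go?

A: The forecaster reasoned that the lone pair of the amino group would favour positive character on C9. It reasoned that C9-C5 should then loosen before C5-C3 would form. The forecaster pictured C5 as a carbanion-like end held near C3. The forecaster mistakenly held that the two methyl groups on C5 should help that end bear charge, whereas alkyl groups usually destabilise a carbanion. The oxygen on C3 would welcome the attack of C5. C1-C3 would be the last bond to go.

B: What shape of path would that give?

A: A first stage of C9-C5 stretching should come, and a second stage should bring the making of C5-C3 and the breaking of C1-C3. Both stages would lie under one transition state.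

B: Where would the top lie, and what would set its height?

A: The transition state should sit about midway through the bond changes. The forecaster argued that a four-centre exchange of this kind was orbitally forbidden. The forecaster concluded that the amine would soften that penalty only in part.

B: Now the calculation. What does it count in?

A: Energies are given in electronic energy at B3LYP-D3(BJ)/def2-SVP in the gas phase, unless something else is named, and a barrier is counted from the minimum at the reactant end of the path. For the bonds, the bond orders are of Wiberg's kind, in the IAO basis.

B: Take a point on the way up. What do the three bonds look like there?

A: In the ring of four atoms, at 24% of the stretch of the path in which the bonds change the electronic energy at B3LYP-D3(BJ)/def2-SVP in the gas phase is 52.6 kcal/mol above the minimum at the reactant end of the path, with C5-C3 at 2.36 Å (bond order 0.12), C9-C5 at 2.22 Å (0.61), C1-C3 at 1.53 Å (0.93).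

B: Where is the top of the climb?

A: The transition state lies at 52% of the stretch of the path in which the bonds change. On its position, the blind forecast that the transition state would be central holds: judged by how far the bond changes have come, the transition state is central.

B: And how high is it?

A: The calculation gives a barrier of 68.1 kcal/mol in electronic energy above the minimum at the reactant end of the path at B3LYP-D3(BJ)/def2-SVP in the gas phase. Beside it stands a barrier of 73.9 kcal/mol in electronic energy above the minimum at the reactant end of the path at ωB97M-V/def2-TZVP//B3LYP-D3(BJ)/def2-SVP in the gas phase. The blind forecast of 62.0 kcal/mol for the barrier in electronic energy above the minimum at the reactant end of the path at B3LYP-D3(BJ)/def2-SVP in the gas phase came out 6.1 kcal/mol too low.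

B: Do the bonds change together or one after the other?

A: Along the path C5-C3 changes before C1-C3, and along the path C1-C3 lags behind C9-C5. For the pair C9-C5 and C5-C3, the blind forecast that C9-C5 would change before C5-C3 along the path has the numbers leaning in its favour: they put C9-C5 ahead, though not by enough on every measure for a firm call.

B: And the overall shape of the path?

A: The forecast that the path would run in two stages does not hold: the path runs in one stage.

B: What is there to see beyond the top?

A: Stay with the same three bonds: at 76% of the stretch of the path in which the bonds change the electronic energy at B3LYP-D3(BJ)/def2-SVP in the gas phase is 49.1 kcal/mol above the minimum at the reactant end of the path, with C5-C3 at 1.65 Å (bond order 0.89), C9-C5 at 2.74 Å (0.00), C1-C3 at 1.87 Å (0.43). At 76% of that stretch the path is not yet at its end: the energy there lies 38.1 kcal/mol above the minimum at the product end of the path. The step has a reaction energy of 11.0 kcal/mol in electronic energy between the minima at the two ends of the path at B3LYP-D3(BJ)/def2-SVP in the gas phase.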